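Notes to self on what "the barrier" of this cycloaddition means. Start with the drawn structures. In `C[Si](C)(C)[C:2]#[N+:3][O-:5]` the carbon C2 carries a trimethylsilyl group on one side and is triply bonded to N3 on the other, and N3 bears the formal positive charge next to the negative O5. In `C1[CH:6]=[CH:9]1` the alkene carbons C6 and C9 each carry one hydrogen and are bridged by a single methylene group, so the double bond sits inside a three-membered ring. C2-C6 forms and O5-C9 forms in the same step. The reacting atoms make a ring of five atoms at the transition state. The product `C[Si](C)(C)C1=NO[C@@H]2C[C@H]12` keeps the carbocycle, now fused to the new heterocycle.

What would one guess from the structures alone? The forecaster reasoned that the silyl group on C2 should push the barrier up a bit. It thought that the ring alkene would be the partner that decides the height. The forecaster argued that this alkene should need little deformation to reach the transition state, so the barrier should lie below that of an ordinary alkene. For the reaction energy, the forecaster reasoned that trading two pi bonds for two sigma bonds should already release plenty. It expected an extra release from turning the ring double bond into a single bond, with a part of that expected to be paid back by the ring fusion.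

Convention before any energy: energies are given in electronic energy at ωB97M-V/def2-TZVP//B3LYP-D3(BJ)/def2-SVP in the gas phase, unless something else is named, and a barrier is counted from the separated molecules. For this saddle point the calculation gives a barrier in electronic energy above the separated molecules at ωB97M-V/def2-TZVP//B3LYP-D3(BJ)/def2-SVP in the gas phase that comes to 14.1 kcal/mol. The blind forecast of 7.0 kcal/mol for the barrier in electronic energy above the separated molecules at ωB97M-V/def2-TZVP//B3LYP-D3(BJ)/def2-SVP in the gas phase was 7.1 kcal/mol too low. From reactants to product I note a -59.8 kcal/mol reaction energy in electronic energy between the separate, relaxed molecules of the two sides at ωB97M-V/def2-TZVP//B3LYP-D3(BJ)/def2-SVP in the gas phase. On that side, the blind forecast of -62.0 kcal/mol for the reaction energy in electronic energy between the separate, relaxed molecules of the two sides at ωB97M-V/def2-TZVP//B3LYP-D3(BJ)/def2-SVP in the gas phase was 2.2 kcal/mol too low.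

Now the same geometries at other levels: the barrier in electronic energy above the separated molecules in the gas phase, always with the saddle point and the minima on both sides as optimised at B3LYP-D3(BJ)/def2-SVP, comes to 9.9 kcal/mol at B3LYP-D3(BJ)/def2-SVP, 12.2 kcal/mol at B3LYP-D3(BJ)/def2-TZVP, 14.6 kcal/mol at M06-2X/6-311+G(d,p), 13.4 kcal/mol at M06-2X/6-31G(d) and 14.1 kcal/mol at ωB97M-V/def2-TZVP. Shifts against the geometry's own level come next. Set against B3LYP-D3(BJ)/def2-SVP, B3LYP-D3(BJ)/def2-TZVP//B3LYP-D3(BJ)/def2-SVP raises the barrier, counted from the separated molecules, by 2.4 kcal/mol, both in electronic energy in the gas phase. Set against B3LYP-D3(BJ)/def2-SVP, M06-2X/6-31G(d)//B3LYP-D3(BJ)/def2-SVP raises the barrier, counted from the separated molecules, by 3.5 kcal/mol, both in electronic energy in the gas phase. Set against B3LYP-D3(BJ)/def2-SVP, M06-2X/6-311+G(d,p)//B3LYP-D3(BJ)/def2-SVP raises the barrier, counted from the separated molecules, by 4.7 kcal/mol, both in electronic energy in the gas phase.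

Solvent models close the notes. For toluene, going from the gas phase to a conductor-like polarizable continuum model of toluene at B3LYP-D3(BJ)/def2-SVP, in electronic energy, moves the barrier, counted from the separated molecules, by 0.4 kcal/mol, which counts as about the same. Going from the gas phase to the SMD (solvation model based on density) continuum model of toluene at B3LYP-D3(BJ)/def2-SVP, in electronic energy, moves the barrier, counted from the separated molecules, by 1.0 kcal/mol, which counts as about the same. For acetonitrile, going from the gas phase to a conductor-like polarizable continuum model of acetonitrile at B3LYP-D3(BJ)/def2-SVP, in electronic energy, moves the barrier, counted from the separated molecules, by 0.7 kcal/mol, which counts as about the same. Going from the gas phase to the SMD (solvation model based on density) continuum model of acetonitrile at B3LYP-D3(BJ)/def2-SVP, in electronic energy, moves the barrier, counted from the separated molecules, by 0.5 kcal/mol, which counts as about the same.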